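`COC(=O)[C:3](COC/[CH:2]=[CH:4]/[CH:9]=[CH2:5])=[CH2:7]`

Two new bonds have to form here, C5-C7 and C2-C3, in `COC(=O)[C:3](COC/[CH:2]=[CH:4]/[CH:9]=[CH2:5])=[CH2:7]>>COC(=O)[C@:3]12COC[C@@H:2]1[CH:4]=[CH:9][CH2:5][CH2:7]2`. Nothing drawn breaks outright. Each of C4-C2, C5-C9 and C7-C3 drops to a single bond, and C9-C4 rises to a double bond. The step drawn here, read from left to right, is an intramolecular Diels-Alder reaction.

Reading the left side: C3 carries the ester group and a tether of methylene, oxygen and methylene that runs to C2, so both reacting ends belong to one molecule. The product has a six-membered carbocycle fused to a five-membered ring that holds the oxygen.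

The saddle point and the minima on both sides were optimised at B3LYP-D3(BJ)/def2-SVP in the gas phase, and every other level here is a single point on those geometries. The saddle point has a trans ring fusion, and the carbonyl group on C3 is s-cis, its oxygen on the same side of its bond to C3 as the double bond C7-C3.

Open for me: how high is the barrier at the geometry's own level, and what do B3LYP/def2-SVP and M06-2X/6-31G(d) give for it? For these notes, energies are given in electronic energy at B3LYP-D3(BJ)/def2-SVP in the gas phase and a barrier is counted from the reactant at its lowest located minimum, unless something else is named.

For the climb from the open chain to the saddle point, the geometry's own level has a barrier that comes to 19.4 kcal/mol in electronic energy above the reactant at its lowest located minimum at B3LYP-D3(BJ)/def2-SVP in the gas phase. The first single point delivers a barrier that comes to 27.9 kcal/mol in electronic energy above the reactant at its lowest located minimum at B3LYP/def2-SVP//B3LYP-D3(BJ)/def2-SVP in the gas phase. The second delivers a barrier that comes to 21.8 kcal/mol in electronic energy above the reactant at its lowest located minimum at M06-2X/6-31G(d)//B3LYP-D3(BJ)/def2-SVP in the gas phase.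

Now the other end of the path, the bicyclic product. The geometry's own level has a reaction energy that comes to -28.6 kcal/mol in electronic energy between the reactant and the product, each at its lowest located minimum at B3LYP-D3(BJ)/def2-SVP in the gas phase. The first single point delivers a reaction energy that comes to -21.9 kcal/mol in electronic energy between the reactant and the product, each at its lowest located minimum at B3LYP/def2-SVP//B3LYP-D3(BJ)/def2-SVP in the gas phase. The second delivers a reaction energy that comes to -34.4 kcal/mol in electronic energy between the reactant and the product, each at its lowest located minimum at M06-2X/6-31G(d)//B3LYP-D3(BJ)/def2-SVP in the gas phase.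

Back to the barrier: how far does each single point stand from the geometry's own level? Taking them in the same order, going from B3LYP-D3(BJ)/def2-SVP to B3LYP/def2-SVP//B3LYP-D3(BJ)/def2-SVP, in electronic energy in the gas phase, raises the barrier, counted from the reactant at its lowest located minimum, by 8.5 kcal/mol. For the second single point, going from B3LYP-D3(BJ)/def2-SVP to M06-2X/6-31G(d)//B3LYP-D3(BJ)/def2-SVP, in electronic energy in the gas phase, raises the barrier, counted from the reactant at its lowest located minimum, by 2.4 kcal/mol.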